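`[H]/N=C\[N:1](N)[CH2:6][CH3:5]`

C5-H6 has to be made, and C6-H6 and C6-C5 have to be broken, in `[H]/N=C\[N:1](N)[CH2:6][CH3:5]>>[H]/N=C\[N+:1](N)=[C-:6]\[H].[CH4:5]`. This step is classed by the bonds that change in it: a carbon-hydrogen bond forms, a carbon-carbon bond breaks, a carbon-hydrogen bond breaks and a carbon-nitrogen single bond becomes a double bond; the other members are steps that start from one molecule, taken from two public data sets and computed anew, that share this pattern. For the class it counts which bonds change and which of them share an atom, nothing else in the molecule; no member has more than 10 non-hydrogen atoms.

What is the starting molecule? It is one neutral molecule in which N1 carries three groups: an amino group, an ethyl group attached through C6, and a carbon that bears one hydrogen and a double bond to a nitrogen with its own hydrogen. C6 is the methylene carbon of the ethyl group and bears H6 and one further hydrogen. C5 is the methyl end of that group and bears three hydrogens.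

Where do H6 and C5 end up? Both end up in one molecule, methane, where C5 now bears four hydrogens.

What is new in the other product? C6-N1 rises to a double bond. As drawn, N1 now has a positive formal charge, and C6 has a negative formal charge and bears one hydrogen.

What do the reacting atoms form at the saddle point? Three of the four named atoms form a ring there, and the other labelled atom lies outside it.

In this class one molecule passes through the saddle point; level, geometries and harmonic frequencies: B3LYP-D3(BJ)/def2-SVP, gas phase; both barriers count from the minimum at the reactant end of the path. At absolute zero the vibrations still hold energy, the zero-point energy; its change up to the saddle point corrects the electronic barrier. With zero-point energy the barrier of this step reads 74.1 kcal/mol, in electronic energy 79.3 kcal/mol: they differ by the correction, -5.2 kcal/mol. Counted over 89 of the class's steps, the correction has a median of -5.0 kcal/mol; the middle four fifths reach from -5.6 kcal/mol to -4.2 kcal/mol; the step told here lies inside that range. To estimate a further step of this class, take 5.0 kcal/mol off its electronic barrier and expect to be within 0.8 kcal/mol, as for at least four in five counted steps. Checked on this step itself: 74.3 kcal/mol from the rule, 74.1 kcal/mol from the calculation, a distance of 0.2 kcal/mol, inside the margin.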